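Let us put the reactant `OC/[CH:3]=[CH:1]\[CH2:5][O:6][CH:9]=[CH2:7]` on the board and read what hangs on the six reacting atoms. O6 is an ether oxygen. On one side it carries the vinyl group, C9 doubly bonded to the terminal methylene C7. On the other side it carries the methylene C5, which is joined to C1, and C1 is doubly bonded to C3 in a cis alkene. C3 bears the hydroxymethyl group; the other reacting carbons carry only hydrogens. The product is `OC[C@H:3]([CH2:7][CH:9]=[O:6])[CH:1]=[CH2:5]`. Comparing the two drawings, C7-C3 forms and O6-C5 breaks. C9-O6 rises to a double bond, and so we end with an aldehyde. C5-C1 rises to a double bond, C7-C9 drops to a single bond, and C1-C3 drops to a single bond. C3 becomes a stereocentre that carries the hydroxymethyl group, the new vinyl group and the chain to the aldehyde. At the transition state the reacting atoms form a ring of six atoms, a chair.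

What would one say from the drawings alone? The forecaster reasoned that a cyclic shift of six electrons should run in a single event with no intermediate. It reasoned that the oxygen-bearing end is polarised and that the growing carbon-oxygen double bond should support the departing fragment. The cleavage at oxygen was therefore expected to run ahead of the carbon-carbon closure. The forecaster judged that the saddle point should lie about midway along the bond changes. For the height, the forecaster thought of the unsubstituted parent ether as the reference, and it expected the hydroxymethyl group and the small basis to shift the value slightly downward.

Now we walk the path. We note two conventions on the board. On the bonds, bond orders are Wiberg bond orders in the IAO basis. For the energies, the level is B3LYP-D3(BJ)/def2-SVP in the gas phase and the energies are given in electronic energy, unless something else is named; a barrier is counted from the minimum at the reactant end of the path.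

We start at the reactant end and look at the gap between the two carbon termini and at the ether bond: at 2% of the stretch of the path in which the bonds change the electronic energy at B3LYP-D3(BJ)/def2-SVP in the gas phase is 13.1 kcal/mol above the minimum at the reactant end of the path, with C7-C3 at 2.72 Å (bond order 0.04), O6-C5 at 1.51 Å (0.85).

What to watch next is the moment at which each of the two bonds crosses its own midpoint. For the ether bond, O6-C5 reaches half of its change at 35% of the stretch of the path in which the bonds change. For the carbon-carbon bond, C7-C3 reaches half of its change at 55% of that stretch. Concerning the sequence, the blind forecast that O6-C5 would change before C7-C3 along the path holds: along the path O6-C5 changes before C7-C3.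

Where is the top? In the calculation, the transition state comes at 39% of the stretch of the path in which the bonds change. The blind forecast that the transition state would be central holds: judged by how far the bond changes have come, the transition state is central.

How high is it? The chair saddle point stands for a barrier of 26.7 kcal/mol in electronic energy above the minimum at the reactant end of the path at B3LYP-D3(BJ)/def2-SVP in the gas phase. A single-point energy on the same geometry yields a barrier of 32.1 kcal/mol in electronic energy above the minimum at the reactant end of the path at ωB97M-V/def2-TZVP//B3LYP-D3(BJ)/def2-SVP in the gas phase. On the height itself, the blind forecast of 27.0 kcal/mol for the barrier in electronic energy above the minimum at the reactant end of the path at B3LYP-D3(BJ)/def2-SVP in the gas phase lies 0.3 kcal/mol over the calculated value and counts as a hit.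

We go on to the product end and look at the same two distances again: at 100% of the stretch of the path in which the bonds change the electronic energy at B3LYP-D3(BJ)/def2-SVP in the gas phase is 3.9 kcal/mol below the minimum at the reactant end of the path, with C7-C3 at 1.64 Å (bond order 0.91), O6-C5 at 2.47 Å (0.03).

That leaves the form of the profile between those two ends: the blind forecast that the path would run in one stage holds: the path has a single stage.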